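What could the forecaster see? It saw the structures, the bonds that change, the level and the medium; every number of the calculation lay out of its sight. The reaction as drawn is `O([C@:5]([O-:4])([NH2+:10]C(C)(C)C(N1Cc2nc(c(Nc3ccc(F)cc3)n2CC1)-c1ccccc1)=O)OC(C)(C)C)c1ccccc1.c1c[nH:2][c:3](cc1)=[O:8]>>[OH:4][C@:5](OC(C)(C)C)([NH:10]C(C)(C)C(=O)N1CCn2c(c(nc2C1)-c1ccccc1)Nc1ccc(F)cc1)Oc1ccccc1.[n:2]1cccc[c:3]1[OH:8]`. The change drawn is a proton relay through 2-pyridone which converts a zwitterionic tetrahedral adduct into the neutral one.

What can anyone read off this drawing? In the substrate, C5 carries O4 with a negative charge, N10 with a positive charge, a tert-butoxy group and a phenoxy group. N10 bears H10. In the pyridone, N2 bears H2 and C3 bears O8. Two bonds form, O4-H2 and H10-O8, and two break, N10-H10 and N2-H2. What has to be known beyond the drawing? The height of the barrier has to be known, and the lengths of O4-H2 and N10-H10 at the transition state.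

The forecaster reasoned that an alkoxide beside an ammonium centre would be poorly stabilised in the gas phase. It judged that neutralising the two charges should release a lot of energy. It assumed that little reorganisation would be needed, and it expected the barrier to reflect that. The forecaster judged the alkoxide to be the most basic site and the nitrogen proton of the pyridone to be fairly acidic. It expected H2 to be mostly on O4 in the transition structure, with O4-H2 close to a normal hydroxyl bond. It reasoned that the developing pyridonate oxygen would pull H10 from the ammonium centre, and it pictured N10-H10 stretched, with H10 partway toward O8.

Now the numbers, and what stands behind them. A neural network potential named OrbMol v2 supplied the geometries and energies. For all that comes here, barriers start from the minimum on the reactant side, as gas-phase electronic energy; at the start of the path the molecules lie together as a single complex.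

Two energies have to be known. This step has a reaction energy that comes to -3.6 kcal/mol between the minima at either end, the products lying together as one complex. Its climb comes out as a 4.6 kcal/mol barrier. The blind forecast of 3.0 kcal/mol for the barrier turned out 1.6 kcal/mol too low. The start is one located arrangement of the partners, in one conformer, which need not be the lowest.

Where does H2 stand at the transition state? The computed structure shows O4-H2 at 1.16 Å at the saddle point, against O4-H2 at 0.99 Å at the product end. The blind guess of 1.10 Å for O4-H2 at the saddle point came out 0.06 Å too short. On the nitrogen side of the same atom, the computed structure has an N2-H2 separation of 1.34 Å at the saddle, against N2-H2 at 1.05 Å in the path's first minimum.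

Lengths alone leave one question open, so a second measure is needed. Wiberg bond orders stem from GFN2-xTB. For the two bonds to H2, the saddle point shows O4-H2 with a bond order of 0.49 at the saddle point and N2-H2 with a bond order of 0.37. For the two bonds to H10, it shows H10-O8 with a bond order of 0.23 and N10-H10 with a bond order of 0.66. The bonds from O4 and O8 to carbon come next, with C5-O4 with a bond order of 1.12 and O8-C3 with a bond order of 1.35.

That leaves the lengths around H10. On the O8 side, the calculation yields H10-O8 measuring 1.43 Å at the transition state, against H10-O8 at 1.00 Å at the path's product end. On the N10 side, the reactant has N10-H10 of length 1.05 Å at the path's start, and the saddle point has N10-H10 at 1.12 Å at the transition state. The guess of 1.25 Å for N10-H10 came out 0.13 Å too long. The potential mimics ωB97M-V/def2-TZVPD. One shift fitted to DFT on steps of this kind lowered the energy of the saddle point by three tenths of a kcal/mol. Zero-point energy is not part of the electronic energies, and a hydrogen moves in this step.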